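Start with what the forecaster had. It could see the structures, the bonds that change, the level and the medium. Every number of the calculation was hidden from it. You get the same view now: `[C@@H]1([C@@H]2[C@H:7]([C@H:9]([O:2][C:4](C)=[O:8])[C@H](O[C@@H]21)CO)O)NC(=O)CCC>>[C:7]1(O)=[CH:9][C@@H](CO)O[C@@H]2[C@@H](NC(CCC)=O)[C@@H]21.[OH:8][C:4](C)=[O:2]`. The drawing shows a loss of acetic acid from an acetate.

Read the labels with me. In the reactant the acetate sits on C9 through O2, and O8 is its carbonyl oxygen. C7, the neighbouring ring carbon, carries a hydroxyl group and H7. In the products C9 and C7 share a double bond, and the former H7 sits on O8 of acetic acid. So O8-H7 forms, while C9-O2 and C7-H7 break, O2-C4 becomes a double bond and C4-O8 becomes a single bond.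

What would you reason from that alone? The forecaster pictured O8 reaching across to C7 for H7 in one concerted act with the cleavage of C9-O2. It reasoned that the carbon-oxygen cleavage should run ahead of the proton transfer, with cationic character on C9 and negative charge on the acetate. That charge should make O8 basic enough to pull off the proton.

How high should the barrier be? The forecaster thought the ring oxygen near C9 would disfavour positive charge there and raise the barrier. The hydroxymethyl group should add a little to that effect. It argued that the hydroxyl group on C7 would stabilise the incipient double bond. It also expected the neighbouring three-membered ring to conjugate with that double bond. It assumed some cost from the fairly rigid fused framework, where the acetate and H7 would have to approach eclipsing. The forecaster weighed these pulls against each other and arrived at one figure for the barrier. For the transition state it expected C9-O2 to be far advanced. H7 should be in mid-flight, somewhat closer to O8 than to C7.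

Now the calculation. The energies and geometries come from OrbMol v2, which is a neural network potential. The potential imitates ωB97M-V in def2-TZVPD. A small network taught on similar steps at the potential's target DFT level corrected the electronic energies. The scale is gas-phase electronic energy, from the reactant-side minimum. Between the two sides of the step, the computation returns a reaction energy that comes to 3.9 kcal/mol from one end of the path to the other, the products lying together as one complex. And how high is the climb? It comes out as a barrier of 52.3 kcal/mol. The blind guess of 48.0 kcal/mol for the barrier lay 4.3 kcal/mol too low. The path was traced from a single initial conformer.

Next, the bonds. The Wiberg bond orders are those of GFN2-xTB. The reactant has C9-O2 at 1.44 Å at the reactant end of the path and C7-H7 at 1.09 Å at the path's start. The acetic acid on the product side has O8-H7 at 0.98 Å at the product end.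

How far have the bonds changed at the saddle point? There you find a bond order of 0.34 for O8-H7 in the transition state, a bond order of 0.28 for C9-O2 and a bond order of 0.47 for C7-H7. Inside the acetate group you read a bond order of 1.40 for C4-O8 and a bond order of 1.50 for O2-C4. Between the two ring carbons comes a bond order of 1.33 for C9-C7.

What about H7 itself? The optimised saddle point places C7-H7 at 1.28 Å in the transition state. On its other side stands O8-H7 at 1.35 Å at the saddle point. So the guess that H7 would lie closer to O8 than to C7 did not hold. The forecast of 1.27 Å for O8-H7 came out 0.08 Å too short. And the bond to the acetate? The same structure has C9-O2 of length 2.05 Å at the saddle. The forecast of 2.15 Å for C9-O2 proved 0.10 Å too long. Electronic energies hold no zero-point energy, while a hydrogen moves in this step.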